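The forecaster saw the two drawn structures, the list of bonds that change, the level of theory and the medium; it saw no number of the calculation. The reactant is `C#CC(C)(O)C[CH2:5][N+:8]#[C-:6]` and the product is `C#CC(C)(O)C[CH2:5][C:6]#[N:8]`. In the reactant the methylene carbon C5 is bonded to N8, which carries a formal positive charge, and the terminal carbon C6 carries a formal negative charge. In the product C5 is bonded to C6, and neither atom of the cyano group carries a formal charge. Between the two pictures C5-N8 breaks and C5-C6 forms, so the three reacting atoms make a ring of three at the saddle point. A further methylene group separates C5 from the quaternary carbon that bears the methyl, hydroxyl and ethynyl groups.

The forecaster pictured C5 bridging C6 and N8 in an almost isosceles triangle, and it reasoned that the two partial bonds should therefore be long and close to each other in length. It thought that the migrating carbon would take on some positive character while the cyano fragment would take the complementary negative charge. The forecaster reasoned that none of the remote groups would be conjugated with C5, so their influence on the barrier should be slight. It expected the hydroxyl and ethynyl groups to push the barrier up a touch if anything, and it expected neither to take part in the step. The forecaster concluded that the barrier should be that of an ordinary primary alkyl case. The forecaster judged that two almost equal partial bonds should make the transition state central.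

The geometry comes before the energies. At the saddle point the calculation gives C5-C6 at 1.85 Å and C5-N8 at 1.90 Å at the transition state. For what follows, the charges are IAO charges and the bond orders are of Wiberg's kind, in the IAO basis, at B3LYP-D3(BJ)/def2-SVP on the data set's geometries. The calculation gives C5-C6 with a bond order of 0.51 at the transition state and C5-N8 with a bond order of 0.43. On each bond's share of its change: C5-C6 has made 47% of its change in bond order, and C5-N8 has made 60% of its change in bond order. For the pair, the two forming and breaking bonds have made 53% of their change in bond order on average, and the calculation gives a synchronicity of 0.88 at the transition state. The charges on the three ring atoms come out as -0.11 e on C5 at the transition state, -0.11 e on C6 and -0.20 e on N8.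

The question of height needs a convention: barriers are counted from the reactant as the data set optimised it on its own; unless something else is named they are given in electronic energy, in the gas phase, at B3LYP-D3/TZVP. Bond orders and charges are ours, at B3LYP-D3(BJ)/def2-SVP on the geometries of the RGD1 data set; the energies are that set's own, at B3LYP-D3/TZVP; the set assigned the saddle point to this reaction with a trained classifier, and it reports no path followed from it at a DFT level. For the forward step the calculation gives a 41.6 kcal/mol barrier in electronic energy at B3LYP-D3/TZVP in the gas phase (above the reactant as the data set optimised it on its own). Between the two sides the calculation gives a reaction energy in electronic energy at B3LYP-D3/TZVP in the gas phase (between the molecules of the two sides, each as the data set optimised it on its own) that comes to -20.1 kcal/mol. For the back reaction the calculation gives a reverse barrier in electronic energy at B3LYP-D3/TZVP in the gas phase (above the product as the data set optimised it on its own) that comes to 61.7 kcal/mol.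

The verdicts are taken item by item. On the forming bond: the blind forecast of 1.85 Å for C5-C6 at the transition state is exactly the calculated value and counts as a hit. On the breaking bond: the forecast of 1.85 Å for C5-N8 is 0.05 Å shorter than the calculated value and counts as a hit. On the position of the saddle point: the blind forecast that the transition state would be central holds: the saddle point is central. On the barrier: the blind forecast of 38.0 kcal/mol for the barrier in electronic energy at B3LYP-D3/TZVP in the gas phase (above the reactant as the data set optimised it on its own) lies 3.6 kcal/mol under the calculated value.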